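`C=[C:4](C[O:1][CH:7]=O)[NH:9]N`

The ring of atoms in which the bonds change holds four atoms at the saddle point, C4, O1, C7 and N9, in this reaction: `C=[C:4](C[O:1][CH:7]=O)[NH:9]N>>C=[C:4]1C[O:1]1.N[NH:9][CH:7]=O`. The bonds that change in this step: a carbon-nitrogen bond forms, a carbon-oxygen bond forms, a carbon-nitrogen bond breaks and a carbon-oxygen bond breaks; the members of its class, steps that start from one molecule, drawn from two public data sets and recomputed here, share this pattern. For the class it counts which bonds change and which of them share an atom, nothing else in the molecule; no member has more than 9 non-hydrogen atoms.

What is the starting molecule? The reactant `C=[C:4](C[O:1][CH:7]=O)[NH:9]N` is an open-chain formate ester. Its formyl carbon C7 bears one hydrogen and a doubly bonded oxygen, and its single bond to the ester oxygen O1 links it to the rest of the chain.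

What stands at the other end of that chain? O1 is bonded to a methylene carbon, and this carbon is bonded to C4. C4 is an alkene carbon, with a double bond to a terminal methylene and a single bond to N9. N9 bears one hydrogen and an amino group.

Which bonds change at each of the two carbons? At the formyl carbon, C7-O1 breaks and N9-C7 forms. At the alkene carbon, N9-C4 breaks and C4-O1 forms.

What is new in the products? Two neutral molecules stand on the right. One is `C=C1CO1`, with a new three-membered ring of two carbons and one oxygen; a methylene is double-bonded to one ring carbon. The other is `N[NH:9][CH:7]=O`, a formyl hydrazine, in which N9 now bears the formyl carbon.

The two barriers told here count from the minimum at the reactant end of the path; in this class one molecule passes through the saddle point; all at B3LYP-D3(BJ)/def2-SVP, geometries and harmonic frequencies too, as an ideal gas at 298.15 K and 1 atm. To the electronic barrier are added the changes in zero-point energy and thermal enthalpy and the entropy term, which is minus the temperature times the change in entropy. This step's barrier is 87.2 kcal/mol in electronic energy and 84.8 kcal/mol in free energy: a correction of -2.4 kcal/mol. -4.1 kcal/mol is the median correction over 104 of the class's steps, and -5.5 kcal/mol to -2.4 kcal/mol holds four in five of them; the step told here lies at the upper end of that range. A margin of 1.7 kcal/mol around the electronic barrier less 4.1 kcal/mol took in at least four in five of these steps: keep it for a further step. What the median correction gives here, 83.1 kcal/mol, misses the computed 84.8 kcal/mol by 1.7 kcal/mol: inside the margin.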